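`COC/[C:7](=[N:9]\C)[CH:3]=[C:1](C)[CH3:8]>>COC/[C:7]([NH:9]C)=[CH:3]/[C:1](C)=[CH2:8]`

`C/[N:9]=[C:7](\C#N)[CH:3]=[C:1](C)[CH3:8]>>C[NH:9]/[C:7](C#N)=[CH:3]\[C:1](C)=[CH2:8]`

The two reactions drawn here belong to one class: read from left to right, each is a [1,5] sigmatropic shift of hydrogen from a methyl group, cis to the imine carbon and facing the lone pair of nitrogen, to the nitrogen of a 1-azadiene, giving a dienamine.

The single change between the two structures is the group on C7: a methoxymethyl group in the methoxymethyl member, a cyano group in the cyano member. Each reactant is a conjugated imine in which an imine double bond joins C7 to N9 and a carbon-carbon double bond joins C3 to C1. N9 carries a methyl group, C3 carries one hydrogen, and C1 carries two methyl groups, one of which is C8 with its hydrogen H8. In both reactions H8-N9 forms and H8-C8 breaks. The chain between these two ends is rewritten in the same step: C7-N9 drops to a single bond, C3-C7 rises to a double bond, C1-C3 drops to a single bond and C8-C1 rises to a double bond. C7 neither gains nor loses a neighbouring atom, and the bond to its group stays as drawn. The varied group therefore sits on an atom of the reacting chain, next to N9, the atom that takes up H8, and three bonds from C8, the atom that gives it up. Each product is a dienamine: N9 bears the former H8, its methyl group and C7, and C8 is a methylene end on C1.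

The barriers are given in electronic energy, in the gas phase; the zero of both barriers is the reactant at its lowest located minimum; the energies at both levels rest on the geometries optimised at B3LYP-D3(BJ)/def2-SVP; two barriers that lie 1.0 kcal/mol or less apart count as too close to call.

The methoxymethyl member comes to a barrier of 26.7 kcal/mol at M06-2X/def2-TZVP, the cyano member to one of 28.7 kcal/mol; between the two lies a gap of 2.0 kcal/mol, the methoxymethyl member being the lower.

The methoxymethyl member's barrier stands at 27.1 kcal/mol and the cyano member's at 29.4 kcal/mol at ωB97M-V/def2-TZVP: the methoxymethyl member has the lower barrier, by 2.3 kcal/mol.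

Set against M06-2X/def2-TZVP, ωB97M-V/def2-TZVP moves the methoxymethyl member's barrier by +0.4 kcal/mol and the cyano member's by +0.7 kcal/mol; the gap between the two, counted as the cyano member's barrier less the methoxymethyl member's, changes from +2.0 kcal/mol to +2.3 kcal/mol, by 0.3 kcal/mol.

Over 97 counted pairs, made of 87 reactions of this class, a single barrier moves by a median of 0.6 kcal/mol, the gap of a pair by a median of 0.2 kcal/mol, signs left aside; eight of ten gaps stay within 0.5 kcal/mol; of the 62 pairs whose gap is called at M06-2X/def2-TZVP, the order at ωB97M-V/def2-TZVP is the same in 59, the reverse in none and too close to call in 3; this pair is among those counted.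

As for a further pair of this class, carry the gap over from M06-2X/def2-TZVP to ωB97M-V/def2-TZVP unchanged and allow 0.5 kcal/mol, which covers eight cases of ten; a single barrier is another matter: its median move, 0.6 kcal/mol, is at least twice the gap's, 0.2 kcal/mol; how true either level is lies outside these numbers.

This pair's own move of the gap, 0.3 kcal/mol, lies within the 0.5 kcal/mol that covers eight cases of ten; and the order stands: the lower barrier is the methoxymethyl member's at M06-2X/def2-TZVP and at ωB97M-V/def2-TZVP.

How often such an estimate holds was counted on some computed cases of the class; for further cases it may hold less often.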